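B: How high is the barrier of this step: `n1c(N2CCN(CC2)C)[cH:6][c:4](nc1N)-c1cnc(OC)nc1.[CH3:3]>>CN1CCN(C2[C@@H:6]([CH3:3])[C:4](N=C(N)N=2)c2cnc(OC)nc2)CC1`?

A: Begin with the drawing. What happens here is an attack of a small carbon radical at a ring carbon of a six-membered aromatic ring.

B: Which bonds change, then?

A: One new bond forms, C6-C3, between the methyl carbon and the ring carbon that carries hydrogen. Nothing breaks. C4-C6 becomes single, and the product as drawn has its odd electron on C4. The product ring is drawn with two carbon-nitrogen double bonds.

B: What sits on and beside the reacting atoms?

A: C6 keeps its hydrogen in the product, next to the new methyl group. Its two ring neighbours are C4, which bears the methoxy-substituted ring, and the carbon that bears the methylpiperazine ring. The amino group stands on the carbon between the two ring nitrogens.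

B: At the saddle point, how close has the methyl carbon come to C6, and has the ring bond moved toward its single-bond length?

A: The optimised transition state has C6-C3 at 2.23 Å at the saddle and C4-C6 at 1.40 Å in the transition structure. Beside these stand C4-C6 at 1.38 Å at the path's reactant end, C4-C6 at 1.50 Å at the end of the path and C6-C3 at 1.55 Å in the path's last minimum.

B: Now the energies. What do they refer to?

A: For all that comes next, counting starts at the separated molecules, in gas-phase free energy (1 atm, 298 K, low modes after Grimme). The origin of both geometries and energies is OrbMol v2 (a neural network potential).

B: So how high is it?

A: The addition at C6 meets a barrier that comes to 16.6 kcal/mol. The path started from a single initial conformer.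

B: And where does the step come out?

A: For the step as drawn, the computation gives a reaction energy that comes to -8.5 kcal/mol between the separate, relaxed molecules of both sides. The potential approximates ωB97M-V/def2-TZVPD. The energy of the separated reactants was raised by four tenths of a kcal/mol, a correction fitted to DFT on steps of this kind.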